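`CC(=O)[C@@]1(C)C[C@H:1]2[CH:9]=[N:8][C@:5]1(C)[N:7]=[N:4]2>>CC(=O)[C@@]1(C)C[CH:1]=[CH:9][N:8]=[C:5]1C.[N:4]#[N:7]`

`COC(=O)[C@:5]12[C@](C)(C(C)=O)C[C@H:1]([CH:9]=[N:8]1)[N:4]=[N:7]2>>COC(=O)[C:5]1=[N:8][CH:9]=[CH:1]C[C@@]1(C)C(C)=O.[N:4]#[N:7]`

The pair shown is made of two reactions of a single class: each time, from left to right as drawn, a retro-Diels-Alder loss of dinitrogen from the bridged adduct of an azine and an alkene or allene.

The single change between the two structures is the group on C5: a methyl group in the methyl member, a methoxycarbonyl group in the methoxycarbonyl member. The left-hand side of each reaction is one bridged bicyclic molecule. Its bridgeheads are C1, which carries a hydrogen, and C5, and three bridges of two atoms join them: N4 and N7, linked by a double bond; C9 and N8, linked by a double bond; and a two-carbon bridge made of a methylene group and a quaternary carbon bearing a methyl and an acetyl group. The right-hand side of each reaction holds two molecules: dinitrogen and a six-membered ring with one nitrogen atom in it. In both members C5-N7 and N4-C1 break. C5-N8 rises to a double bond, and C1-C9 rises to a double bond. N7-N4 rises to a triple bond, and these two atoms make up the dinitrogen. C9-N8 drops to a single bond. The changed group sits directly on C5 on each side, and C5 is an atom whose bonds change. On the left-hand side C5 is the bridgehead bonded to N7 and N8; on the right-hand side it is the ring carbon double-bonded to N8.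

A difference of 1.0 kcal/mol or less is too close to call; above that, the lower reaction energy is the more negative or less positive one; structures are not part of the comparison: reactants and products are those optimised at B3LYP-D3(BJ)/def2-SVP for both levels; gas phase and electronic energy are common to the four reaction energies; right-hand side less left-hand side, taken between the separate, relaxed molecules of the two sides: that is either member's reaction energy. For the reaction energy at B3LYP/def2-SVP the calculation returns -37.9 kcal/mol for the methyl member and -41.0 kcal/mol for the methoxycarbonyl member; the methoxycarbonyl member's reaction energy is the lower of the two, by 3.1 kcal/mol. The methyl member has a reaction energy of -32.3 kcal/mol at B3LYP-D3(BJ)/def2-SVP, the methoxycarbonyl member one of -34.2 kcal/mol, so that the methoxycarbonyl member lies 1.9 kcal/mol lower. Run the methoxycarbonyl member's reaction forwards and the methyl member's backwards, on paper: the energy of that exchange is the methoxycarbonyl member's reaction energy less the methyl member's. On going from B3LYP/def2-SVP to B3LYP-D3(BJ)/def2-SVP the reaction energy of the methyl member shifts by +5.6 kcal/mol, the one of the methoxycarbonyl member by +6.8 kcal/mol; the difference reads -3.1 kcal/mol at B3LYP/def2-SVP and -1.9 kcal/mol at B3LYP-D3(BJ)/def2-SVP and so changes by 1.2 kcal/mol. For 416 counted pairs from 385 reactions of the class, signs aside, the median is 5.3 kcal/mol for a reaction energy's shift and 0.3 kcal/mol for a difference's change, and 0.6 kcal/mol bounds the change in eight pairs out of ten; ranking is possible at B3LYP/def2-SVP for 199 pairs: at B3LYP-D3(BJ)/def2-SVP the ranking comes out the same in 170, opposite in none, too close to call in 29; the pairs counted for the class include this pair. For one more pair from the class, the difference at B3LYP/def2-SVP is kept as the estimate at B3LYP-D3(BJ)/def2-SVP, with 0.6 kcal/mol either way covering eight cases out of ten; the lower member stays the lower in 170 of 199 pairs that can be ranked; a difference changes by 0.3 kcal/mol in the median, a reaction energy on its own shifts by 5.3 kcal/mol: at least twice as much; the counts compare one setting with the other and give no verdict on either level. Carried over unchanged, this pair's difference would be off by 1.2 kcal/mol, outside the 0.6 kcal/mol allowed; at B3LYP/def2-SVP as at B3LYP-D3(BJ)/def2-SVP, the lower reaction energy belongs to the methoxycarbonyl member.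

How often such an estimate holds was counted on some computed cases of the class; for further cases it may hold less often.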